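The step is drawn as `c1(C)[nH]cnc1[CH2:9]n1c(=O)c(ccc1)-c1cc(ccc1)Cl.C1(c2ccccc2C([N:3]1[O:1])=O)=O>>Clc1cccc(-c2cccn([CH:9]c3c(C)[nH]cn3)c2=O)c1.c1cc2c(cc1)C(=O)[N:3](C2=O)[OH:1]`. On the left, C9 is a methylene carbon that carries H9. It is bonded to a ring carbon of the methyl-bearing imidazole and to the ring nitrogen of the pyridone, whose neighbouring ring carbon holds a carbonyl group. In the phthalimide oxyl, O1 sits on N3, and N3 lies between the two carbonyl groups of the imide ring. Across the arrow, C9-H9 breaks and H9-O1 forms.

The drawing shows a hydrogen atom transfer to the phthalimide N-oxyl radical.

The structures as drawn settle which atoms exchange H9; how high the barrier stands is a question for the calculation. The forecaster had the structures, the changing bonds, the method and what was asked, and no number. The forecaster reasoned that the imidazole ring would delocalize the developing spin on C9. It thought that the pyridone nitrogen would offer some further stabilization and that the bond to H9 should be weaker than an ordinary benzylic one. The forecaster expected polar charge transfer toward the radical oxygen to lower the barrier, while delocalization only partly developed at the transition state would keep some intrinsic barrier in place. The forecaster argued that H9-O1 should be the shorter of the pair at the transition state, since oxygen-hydrogen bonds should be intrinsically shorter than carbon-hydrogen bonds.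

How long are C9-H9 and H9-O1 in the calculation? The reactant has C9-H9 at 1.09 Å in the path's first minimum, and the product has an H9-O1 distance of 0.98 Å at the path's product end. The optimised saddle point has 1.26 Å for H9-O1 and 1.28 Å for C9-H9. The forecast of 1.24 Å for H9-O1 came out 0.02 Å too short. For the breaking bond, the guess of 1.27 Å for C9-H9 ended up 0.01 Å too short. For N3-O1, drawn as a single bond on both sides, the computation finds N3-O1 at 1.25 Å at the path's reactant end, N3-O1 at 1.32 Å in the transition structure and N3-O1 at 1.36 Å at the end of the path.

How high is the barrier? Energies are gas-phase free energy (1 atm, 298 K, Grimme's treatment of low modes), measured from the two partners' complex. The neural network potential OrbMol v2 provided energies and geometries. The potential aims to copy ωB97M-V with def2-TZVPD. A small network trained on similar steps at the potential's target DFT level corrected each electronic energy. The calculation arrives at a 19.7 kcal/mol barrier. The blind guess of 11.0 kcal/mol for the barrier lay 8.7 kcal/mol too low. The products come with a reaction energy of 0.3 kcal/mol from one end of the path to the other, where the products stay together as one complex. The barrier counts from one conformer and arrangement of the partners, and a lower one may exist. A hydrogen bond that is not drawn joins the former H9 to a ring nitrogen (two bonds from C9) at the end. Thermal terms stem from the uncorrected potential.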